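I begin with the drawing: `C[S:5]Cc1c(F)c(F)c(F)c(F)c1F.C=C[CH2:6][Br:1]>>C=C[CH2:6][S@@+:5](C)Cc1c(F)c(F)c(F)c(F)c1F.[Br-:1]`. S5 carries a methyl group and a methylene group, and that methylene group leads to a benzene ring with five fluorine atoms. C6 is a methylene carbon too. It carries Br1, and its other neighbour is the inner carbon of a carbon-carbon double bond. On the right of the arrow S5 has three carbon neighbours and a positive charge, and Br1 stands alone as an anion. So S5-C6 forms and C6-Br1 breaks.

The step drawn here, read from left to right, is a bimolecular alkylation of a sulfide by an alkyl halide to a sulfonium salt.

I want the height of the saddle point between these two ends. Which kind of energy do I quote? From which zero do I count? How far apart do those choices put the number? I take them in order.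

I fix the convention now: what follows is electronic energy at ωB97M-V/def2-TZVP on geometries from B3LYP-D3(BJ)/ma-def2-SVP (with p functions on hydrogen) in a conductor-like polarizable continuum model of acetonitrile wherever nothing else is named, with each barrier counted from the separated molecules; the geometries were optimised in that medium too. The calculation gives a barrier of 15.4 kcal/mol in electronic energy above the separated molecules at ωB97M-V/def2-TZVP//B3LYP-D3(BJ)/ma-def2-SVP (with p functions on hydrogen) in a conductor-like polarizable continuum model of acetonitrile. That is my reference.

Now I walk through the kinds of energy. Zero-point energy is the vibrational energy that a molecule keeps even in its lowest state. With it included, I write down a barrier of 15.8 kcal/mol in electronic energy with zero-point energy above the separated molecules at ωB97M-V/def2-TZVP//B3LYP-D3(BJ)/ma-def2-SVP (with p functions on hydrogen) in a conductor-like polarizable continuum model of acetonitrile. Next I note a barrier of 16.1 kcal/mol in enthalpy above the separated molecules at ωB97M-V/def2-TZVP//B3LYP-D3(BJ)/ma-def2-SVP (with p functions on hydrogen) in a conductor-like polarizable continuum model of acetonitrile.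

Then comes free energy. I take the harmonic treatment and get a barrier of 27.4 kcal/mol in free energy (harmonic, 1 atm) above the separated molecules at ωB97M-V/def2-TZVP//B3LYP-D3(BJ)/ma-def2-SVP (with p functions on hydrogen) in a conductor-like polarizable continuum model of acetonitrile. I change the treatment of the low modes and arrive at a barrier of 29.0 kcal/mol in free energy (low modes after Grimme, 1 atm) above the separated molecules at ωB97M-V/def2-TZVP//B3LYP-D3(BJ)/ma-def2-SVP (with p functions on hydrogen) in a conductor-like polarizable continuum model of acetonitrile.

The standard state is the remaining switch. With the harmonic treatment again I reach a barrier of 25.5 kcal/mol in free energy (harmonic, 1 M) above the separated molecules at ωB97M-V/def2-TZVP//B3LYP-D3(BJ)/ma-def2-SVP (with p functions on hydrogen) in a conductor-like polarizable continuum model of acetonitrile. For the low-mode treatment I note a barrier of 27.1 kcal/mol in free energy (low modes after Grimme, 1 M) above the separated molecules at ωB97M-V/def2-TZVP//B3LYP-D3(BJ)/ma-def2-SVP (with p functions on hydrogen) in a conductor-like polarizable continuum model of acetonitrile.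

Every count so far began at the separated molecules. A second zero exists: the complex of the two partners, the minimum at the reactant end of the path. I recount from there. Electronic energy comes first, and I get a barrier of 20.6 kcal/mol in electronic energy above the complex of the two partners at ωB97M-V/def2-TZVP//B3LYP-D3(BJ)/ma-def2-SVP (with p functions on hydrogen) in a conductor-like polarizable continuum model of acetonitrile. Free energy comes second, and I get a barrier of 22.2 kcal/mol in free energy (harmonic, 1 M) above the complex of the two partners at ωB97M-V/def2-TZVP//B3LYP-D3(BJ)/ma-def2-SVP (with p functions on hydrogen) in a conductor-like polarizable continuum model of acetonitrile.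

How far apart do the two zeros lie? Counted from the complex of the two partners the barrier in electronic energy at B3LYP-D3(BJ)/ma-def2-SVP (with p functions on hydrogen) in a conductor-like polarizable continuum model of acetonitrile is 6.4 kcal/mol higher than counted from the separated molecules. Keep basis-set superposition in mind: with a double-zeta basis, partners that sit close use each other's basis functions, so the complex and the saddle point both come out a few kcal/mol too low relative to the separated molecules.

Where does the step lead? It ends at the sulfonium salt and the free bromide.

The step has a reaction energy of -5.9 kcal/mol in electronic energy between the minima at the two ends of the path at ωB97M-V/def2-TZVP//B3LYP-D3(BJ)/ma-def2-SVP (with p functions on hydrogen) in a conductor-like polarizable continuum model of acetonitrile.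

The path shows a reaction energy of -5.0 kcal/mol in electronic energy between the minima at the two ends of the path at B3LYP-D3(BJ)/ma-def2-SVP (with p functions on hydrogen) in a conductor-like polarizable continuum model of acetonitrile.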